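Which bonds have to be made, and which given up, in `COC(=O)[C:5]#[N+:7][N-:4]C.CCC[C:8]#[N:6]>>CCC[c:8]1[n:4](C)[n:7][c:5](C(=O)OC)[n:6]1`?

The step drawn here, read from left to right, is a 1,3-dipolar cycloaddition of a nitrile imine to a nitrile.

Two bonds form: C5-N6 and N4-C8. C5-N7 and N6-C8 are triple bonds on the left of the arrow and ring bonds on the right, so each of these atom pairs stays joined. N7-N4 joins its two atoms on both sides of the arrow.

What does the nitrile imine bring to the step? In `C[N-:4][N+:7]#[C:5]C(=O)OC` the reacting atoms form an open chain that runs C5, N7, N4. C5 carries the methyl ester group through the carbonyl carbon and is triple-bonded to N7. N7 bears the formal positive charge and has no substituent. N4 bears the formal negative charge and a methyl group.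

What does the nitrile bring? In `CCC[C:8]#[N:6]` the reacting unit has two atoms. C8 carries a straight propyl chain and is triple-bonded to N6, which has no substituent. This molecule has no formal charges.

Which ends are joined? Each end of the three-atom chain takes one end of the nitrile unit: C5 takes N6, and N4 takes C8.

What is new in the product? `CCC[c:8]1[n:6][c:5](C(=O)OC)[n:7][n:4]1C` contains a five-membered ring of three nitrogens and two carbons, and no formal charge remains. C5 now bears the ester group inside that ring, C8 the propyl chain, and N4 its methyl group. These three groups are the same on both sides of the arrow.

Geometries from B3LYP-D3(BJ)/def2-SVP; on them electronic energies in the gas phase, barriers from the separated molecules.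

From M06-2X/def2-TZVP to ωB97M-V/def2-TZVP this step's barrier goes from 11.5 kcal/mol to 9.5 kcal/mol: by -2.0 kcal/mol. Of its class 32 steps are computed alike: for them that move has a median of -1.9 kcal/mol, and eight of ten lie between -2.3 kcal/mol and -1.3 kcal/mol: this step lies inside that span. A next step of this class computed alike: its barrier at M06-2X/def2-TZVP plus the class's median, give or take 0.6 kcal/mol, is what to expect at ωB97M-V/def2-TZVP: it held in eight of ten or more of these steps. On this step itself 11.5 kcal/mol with the median added gives 9.6 kcal/mol, 0.1 kcal/mol from the 9.5 kcal/mol at ωB97M-V/def2-TZVP: within that allowance; with nothing added the two barriers lie 2.0 kcal/mol apart; this step is itself among the 32 steps counted.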